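`C/[N:7]=[N+:1](\C)[N-:8]C(=O)C(F)F.C[C:5]#[CH:9]>>C[N:7]1[N:1](C)[N:8](C(=O)C(F)F)[CH:9]=[C:5]1C`

`C/[N:7]=[N+:1](\C)[N-:8]C(=O)C(F)F.CS[C:5]#[CH:9]>>CS[C:5]1=[CH:9][N:8](C(=O)C(F)F)[N:1](C)[N:7]1C`

As drawn, from left to right, either reaction is a 1,3-dipolar cycloaddition of an azimine to an alkyne.

The single change between the two structures lies on the alkyne: the methyl member carries a methyl group on C5, and the methylthio member carries a methylthio group, joined to C5 through its sulfur atom. C5 is itself a reacting atom, one that gains a bond, and the varied group stands directly on it. The azimine is the same in both members. It is an open chain of three nitrogens: N7 bears a methyl group and is double-bonded to N1; N1 bears a methyl group and a formal positive charge; N8 bears a formal negative charge and a difluoroacetyl group. Each alkyne is terminal, with C5 as its substituted carbon and a hydrogen on C9. In both reactions two bonds form, N7-C5 and N8-C9, and none is drawn as breaking. N7-N1 drops to a single bond, and C5-C9, a triple bond in the alkyne, stands as a double bond in the product. Each product is a neutral ring of five atoms in the order N7, N1, N8, C9, C5, and every substituent stays on the atom that carried it.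

Both members' barriers are counted from the separated molecules; each structure is the one optimised at B3LYP-D3(BJ)/def2-SVP, whatever the level of its energy; all barriers here are electronic energies in the gas phase; gaps of 1.0 kcal/mol or less are left uncalled. The methyl member comes to a barrier of 7.6 kcal/mol at B3LYP-D3(BJ)/def2-SVP, the methylthio member to one of 5.4 kcal/mol, a gap of 2.2 kcal/mol with the methylthio member as the lower. At B3LYP-D3(BJ)/def2-TZVP the barrier is 13.3 kcal/mol for the methyl member and 12.5 kcal/mol for the methylthio member; at 0.8 kcal/mol apart the two are too close to call. Between B3LYP-D3(BJ)/def2-SVP and B3LYP-D3(BJ)/def2-TZVP the two barriers move by +5.7 kcal/mol (the methyl member) and +7.1 kcal/mol (the methylthio member): the gap (the methylthio member's barrier less the methyl member's) goes from -2.2 kcal/mol to -0.8 kcal/mol and so moves by 1.4 kcal/mol. Among 532 counted pairs that 359 reactions of the class form, the median size of a barrier's move is 5.1 kcal/mol, that of a gap's move 0.6 kcal/mol; 1.4 kcal/mol or less is the move of eight gaps in ten; of the 355 pairs whose gap is called at B3LYP-D3(BJ)/def2-SVP, the order at B3LYP-D3(BJ)/def2-TZVP is the same in 311, the reverse in none and too close to call in 44; the count takes in this pair too. For a further pair of this class, the gap at B3LYP-D3(BJ)/def2-TZVP is estimated as the gap at B3LYP-D3(BJ)/def2-SVP, plus or minus 1.4 kcal/mol in eight cases of ten; a barrier by itself moves by 5.1 kcal/mol in the median, at least twice as far as a gap (0.6 kcal/mol); how true either level is lies outside these numbers. For this pair the gap's move is 1.4 kcal/mol: within the 1.4 kcal/mol that covers eight cases of ten; the order of the two is called at B3LYP-D3(BJ)/def2-SVP and too close to call at B3LYP-D3(BJ)/def2-TZVP.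

How often such an estimate holds was counted on some computed cases of the class; for further cases it may hold less often.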